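In `C/[N:2]=[C:7](\c1ccco1)[O:4][C:3](C)=O>>C[N:2]([C:7](c1ccco1)=[O:4])[C:3](C)=O`, the bond to be made is N2-C3 and the bond to be broken is O4-C3. The step drawn here, read from left to right, is a Mumm rearrangement. One molecule stands on each side of the arrow, the two are isomers, and neither carries a formal charge. The reactant is built around C7, which bears three groups: N2 through a double bond, O4 through a single bond, and a furan ring through a single bond. The furan ring has five ring atoms, four carbons and one oxygen, and it is attached through the carbon next to its oxygen. That ring is drawn unchanged on both sides of the arrow. N2 carries a methyl group besides its double bond to C7, and across that double bond the methyl group stands on the side of the furan ring, opposite O4. O4 bridges two carbons, C7 and C3. C3 is the carbon of an acetyl group: it bears a methyl group and a doubly bonded oxygen, and both of those bonds are drawn the same on each side of the arrow. Both N2 and O4 are bonded to C7 on each side of the arrow, and C3 is the one atom that changes its partner, passing from O4 to N2. C7-N2 drops to a single bond and C7-O4 rises to a double bond. The new bond N2-C3 leaves N2 bearing three carbons, with the acetyl group and the furan-bearing carbonyl group both on the same nitrogen, and O4 is now the carbonyl oxygen on C7. Electronic energies in the gas phase, barriers from the reactant at its lowest located minimum; both levels on geometries from B3LYP-D3(BJ)/def2-SVP. 17.5 kcal/mol at B3LYP-D3(BJ)/def2-SVP, 19.6 kcal/mol at ωB97M-V/def2-TZVP: this step's barrier moves by +2.1 kcal/mol between the two. Of its class 39 steps are computed alike: for them that move has a median of +1.9 kcal/mol, and eight of ten lie between +0.8 kcal/mol and +2.7 kcal/mol: this step lies inside that span. For a next step of this class computed alike: add the class's median to the barrier at B3LYP-D3(BJ)/def2-SVP and allow for 1.1 kcal/mol: so near the sum came to the barrier at ωB97M-V/def2-TZVP in eight of ten or more of these steps. This step's own sum, 19.4 kcal/mol, misses its barrier at ωB97M-V/def2-TZVP by 0.2 kcal/mol: within the allowance.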